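`Br[C:8]#[N+:5][O-:7].CC[C:6](C(C)(C)C)=[S:1]`

C8-S1 and O7-C6 are the two bonds to be made, and no pair of bonded atoms is parted outright, in this step: `Br[C:8]#[N+:5][O-:7].CC[C:6](C(C)(C)C)=[S:1]>>CC[C@@:6]1(C(C)(C)C)[O:7][N:5]=[C:8](Br)[S:1]1`. As drawn, from left to right, this step is a 1,3-dipolar cycloaddition of a nitrile oxide to a thiocarbonyl group. On the left stand two molecules. The nitrile oxide is a chain of four heavy atoms: bromine on C8, C8 triply bonded to N5, and N5 singly bonded to O7, with a formal positive charge on N5 and a formal negative charge on O7. The thiocarbonyl partner has C6 double-bonded to S1, and C6 also carries an ethyl group and a tert-butyl group. On the right stands one neutral molecule, a five-membered ring of C6, O7, N5, C8 and S1. The new bond C8-S1 joins the end carbon of the nitrile oxide to the sulfur, and the new bond O7-C6 joins its oxygen to the thiocarbonyl carbon. C8-N5 drops to a double bond, and S1-C6 drops to a single bond. The formal charges on N5 and O7 are gone. In the ring, C8 bears the bromine. C6 is a saturated carbon with four different substituents, the ethyl group, the tert-butyl group, O7 and S1, and is drawn with one defined configuration. Both levels are run on one set of geometries, from B3LYP-D3(BJ)/def2-SVP; reaction energies are differences between the separate, relaxed molecules of the two sides; electronic energies in the gas phase are used throughout. At B3LYP/def2-SVP this step's reaction energy is -39.3 kcal/mol; at B3LYP-D3(BJ)/def2-SVP it is -48.2 kcal/mol; that is a shift of -8.9 kcal/mol. Among the 71 steps counted for this class, the shift has its median at -6.8 kcal/mol; -7.9 kcal/mol to -5.3 kcal/mol holds eight of ten; this step, one of those counted, lies under that span. For a further step in this class, take 6.8 kcal/mol off the value at B3LYP/def2-SVP, and the result estimates its reaction energy at B3LYP-D3(BJ)/def2-SVP, usually to within 1.5 kcal/mol, that span's farthest reach from its median; what the margin covers is the shift's spread among the counted steps, not the error of either level. For this step the rule yields -39.3 kcal/mol less 6.8 kcal/mol, that is -46.1 kcal/mol; at B3LYP-D3(BJ)/def2-SVP the calculation gives -48.2 kcal/mol; the difference, 2.1 kcal/mol, is outside the margin.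

How often such an estimate holds was counted on some computed cases of the class; for further cases it may hold less often.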